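At the reactant end of the path, before any bond has started to change, two molecules are present: the nitrile imine `C[N-][N+]#CC(C)=O` and the nitrile `COCC#N`. The reaction as drawn, with labels on the reacting atoms, is `CC(=O)[C:7]#[N+:6][N-:1]C.COC[C:4]#[N:5]>>COC[c:4]1[n:1](C)[n:6][c:7](C(C)=O)[n:5]1`. As drawn, from left to right, this step is a 1,3-dipolar cycloaddition of a nitrile imine to a nitrile.

The reacting unit of the nitrile imine runs through three atoms: C7, N6 and N1. C7 is joined to N6 by a triple bond, and N6 to N1 by a single bond. N6 carries a formal positive charge and N1 a formal negative charge. C7 bears an acetyl group, attached through its carbonyl carbon, so a carbon-oxygen double bond stands one atom away from the reacting carbon. N1 bears a methyl group, and N6 bears no substituent.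

The second molecule contributes C4 and N5, joined by a triple bond. C4 bears a methoxymethyl group: its methylene carbon stands directly on C4 and carries the methoxy oxygen. N5 is the terminal nitrogen of the nitrile and bears no substituent.

Two bonds form. C7-N5 joins the acetyl-bearing carbon of the nitrile imine to the nitrile nitrogen. N1-C4 joins the methyl-bearing nitrogen to the nitrile carbon. As drawn, no bond breaks outright. In a Kekulé drawing of the product, C7-N6 drops to a double bond, and N5-C4 drops to a double bond as well. N6-N1 is a single bond in the drawings on both sides.

The product contains a ring of five atoms, in the order C4, N1, N6, C7, N5: two carbons and three nitrogens. It is drawn with no formal charges. The acetyl group stays on C7, the methyl group on N1 and the methoxymethyl group on C4, and N5 and N6 are ring nitrogens with no substituent.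

At the saddle point, the reacting atoms form a ring of five atoms. The structures leave open how far C7-N5 and N1-C4 have come at that point, and that is a question for the path traced from the saddle point to both of its ends.

At B3LYP-D3(BJ)/def2-SVP in the gas phase: electronic energies, counted from the complex of the two partners; a bond's progress is the share made of its change in Wiberg bond order between the path's two ends. 9.7 kcal/mol up to the saddle point, -71.7 kcal/mol from end to end of the path. The saddle point in numbers: C7-N5 2.10 Å (bond order 0.26) and N1-C4 2.35 Å (bond order 0.17). There the two forming bonds have come 17% of their way on the mean; in its class, 63 steps computed alike, the median is 17% and eight of ten lie between 16% and 18%: this step lies at that median. Up to a reaction energy of -79.2 kcal/mol, their median, these steps make up the more downhill half, with saddle points at a median of 17%; the other half at 17%: within a point of each other: in this class the two halves do not part; this step is of the less downhill half. Three classes computed alike, in the order of their median reaction energies, each with that median and with the median of how far the bonds have come at its saddle points: this step's own class, 63 steps: -79.2 kcal/mol, 17%; 2,211 steps of the kind a Claisen-type [3,3]-sigmatropic rearrangement of an allyl vinyl or allyl aryl ether, sulfide or amine: -16.3 kcal/mol, 44%; 106 steps of the kind a cheletropic loss of sulfur dioxide from a 2,7-dihydrothiepine 1,1-dioxide to a hexa-1,3,5-triene whose middle double bond is cis along the chain: +12.3 kcal/mol, 64%. Within one point of the median of this step's class: there lie eight of ten or more of its steps, and so much a next step of the class has to allow for. At the more reliable ωB97M-V/def2-TZVP the median reaction energy for the cheletropic loss of sulfur dioxide from a 2,7-dihydrothiepine 1,1-dioxide to a hexa-1,3,5-triene whose middle double bond is cis along the chain would be about +22 kcal/mol in place of +12.3 kcal/mol.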